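`C[S@@:7](=O)c1ncco1.C1CC1[C:2](=[O:1])[O:6][OH:3]`

I start with the bonds at stake: S7-O3, H3-O1, O3-H3 and O3-O6, all in this drawing: `C[S@@:7](=O)c1ncco1.C1CC1[C:2](=[O:1])[O:6][OH:3]>>C[S:7](=O)(c1ncco1)=[O:3].C1CC1[C:2]([OH:1])=[O:6]`. S7-O3 forms. H3-O1 forms. O3-H3 breaks. O3-O6 breaks. O6-C2 rises to a double bond, and C2-O1 drops to a single bond. I commit to that reading: O3 leaves the peroxide chain and ends on sulfur, and H3 passes from O3 to O1 in the same step. The five-membered ring and the three-membered ring stay as drawn.

The step drawn here, read from left to right, is an oxidation of a sulfoxide to a sulfone by a peracid. The barrier is computed for the neutral sulfoxide and the neutral peracid in the gas phase, so it gives no rate, and this step alone does not show how a sulfoxide compares with its sulfide.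

Now my questions. How high is the saddle point between these two molecules? And what do I mean by high: which kind of energy, counted from which zero? I need one convention to begin with, and I stick to it until I name another. Here the level is ωB97M-V/def2-TZVP//B3LYP-D3(BJ)/def2-SVP in the gas phase, energies are told in electronic energy and a barrier is measured from the separated molecules, save where something else is named. On that footing I write down a 21.6 kcal/mol barrier above the separated molecules, in electronic energy at ωB97M-V/def2-TZVP//B3LYP-D3(BJ)/def2-SVP in the gas phase. That is my anchor, and I place every other number beside it.

I walk through the kinds of energy one at a time. Zero-point energy is the vibrational energy that a molecule keeps in its lowest vibrational state. With that term included, I have a 21.3 kcal/mol barrier above the separated molecules, in electronic energy with zero-point energy at ωB97M-V/def2-TZVP//B3LYP-D3(BJ)/def2-SVP in the gas phase. Enthalpy comes next, and for it I note a 21.4 kcal/mol barrier above the separated molecules, in enthalpy at ωB97M-V/def2-TZVP//B3LYP-D3(BJ)/def2-SVP in the gas phase. Free energy is the next kind, and with every mode harmonic I note a 32.5 kcal/mol barrier above the separated molecules, in free energy (harmonic, 1 atm) at ωB97M-V/def2-TZVP//B3LYP-D3(BJ)/def2-SVP in the gas phase. Then I switch the treatment of the low modes, which gives a 34.3 kcal/mol barrier above the separated molecules, in free energy (low modes after Grimme, 1 atm) at ωB97M-V/def2-TZVP//B3LYP-D3(BJ)/def2-SVP in the gas phase. The last thing to vary is the standard state. With harmonic modes I now write a 30.7 kcal/mol barrier above the separated molecules, in free energy (harmonic, 1 M) at ωB97M-V/def2-TZVP//B3LYP-D3(BJ)/def2-SVP in the gas phase. With the low modes after Grimme I write a 32.4 kcal/mol barrier above the separated molecules, in free energy (low modes after Grimme, 1 M) at ωB97M-V/def2-TZVP//B3LYP-D3(BJ)/def2-SVP in the gas phase. I leave the kind of energy there.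

Next question: from where do I count? A pair of molecules can be counted from the separated state or from the complex they form. So far I have used the separated molecules. Now I move the zero to the complex. The saddle point then carries a 25.7 kcal/mol barrier above the complex of the two partners, in electronic energy at ωB97M-V/def2-TZVP//B3LYP-D3(BJ)/def2-SVP in the gas phase. Keeping that zero, I turn to free energy and note a 25.7 kcal/mol barrier above the complex of the two partners, in free energy (low modes after Grimme, 1 M) at ωB97M-V/def2-TZVP//B3LYP-D3(BJ)/def2-SVP in the gas phase. How far apart do the two zeros lie? Counted from the complex of the two partners the barrier in electronic energy at B3LYP-D3(BJ)/def2-SVP in the gas phase is 6.7 kcal/mol higher than counted from the separated molecules. The depth of the complex is no sharp number here: in a double-zeta basis close partners borrow each other's basis functions, and that lowers both the complex and the transition state by a few kcal/mol against the separated molecules.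

Last question: where does the step lead? The step shows a reaction energy of -61.8 kcal/mol between the minima at the two ends of the path, in electronic energy at B3LYP-D3(BJ)/def2-SVP in the gas phase. It also shows a reaction energy of -75.3 kcal/mol between the minima at the two ends of the path, in electronic energy at ωB97M-V/def2-TZVP//B3LYP-D3(BJ)/def2-SVP in the gas phase.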